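`C/[C:7](C(=O)C(F)(F)F)=[S+:1]\[O-:3].FC(F)(F)[C:8]#[C:9]C(F)(F)F`

Two bonds form here, C7-C8 and O3-C9, in `C/[C:7](C(=O)C(F)(F)F)=[S+:1]\[O-:3].FC(F)(F)[C:8]#[C:9]C(F)(F)F>>C[C@@:7]1(C(=O)C(F)(F)F)[S:1][O:3][C:9](C(F)(F)F)=[C:8]1C(F)(F)F`. Nothing is drawn as breaking outright. C7-S1 drops to a single bond. C8-C9 is drawn triple in the alkyne and double in the product. On the left, S1 carries the formal plus charge and O3 the formal minus charge, and both formal charges are gone in the product. C7 carries a methyl group and a trifluoroacetyl group, and each alkyne carbon, C8 and C9, carries a trifluoromethyl group. The alkyne is symmetric as drawn, so its two ends differ only by their partners: C8 is the end that bonds to C7, and C9 is the end that bonds to O3. The product is a five-membered ring, running C7, S1, O3, C9, C8 and back to C7.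

As drawn, from left to right, this step is a 1,3-dipolar cycloaddition of a sulfine (a thiocarbonyl oxide) to an alkyne. This sulfine has two forms, and this step starts from the one with the larger group on carbon across from the oxygen; its barrier and reaction energy count from that form alone.

At the saddle point the reacting atoms form a ring of five atoms, and the non-reacting carbonyl group on C7 is s-cis, with its oxygen on the same side of its bond to C7 as the double bond C7-S1. One saddle point, but "the barrier" can be quoted as several numbers. How high is it in each kind of energy, and how far does each number stand from the electronic one?

Reference point for these notes: the level is ωB97M-V/def2-TZVP//B3LYP-D3(BJ)/def2-SVP in the gas phase, the energies are given in electronic energy and a barrier is counted from the separated molecules, unless something else is named. The calculation finds a 19.9 kcal/mol barrier at ωB97M-V/def2-TZVP//B3LYP-D3(BJ)/def2-SVP in the gas phase, in electronic energy, above the separated molecules.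

Now up the ladder of energy kinds. The first rung is zero-point energy, and there the step has a 20.7 kcal/mol barrier at ωB97M-V/def2-TZVP//B3LYP-D3(BJ)/def2-SVP in the gas phase, in electronic energy with zero-point energy, above the separated molecules. The barrier, counted from the separated molecules, moves by 0.8 kcal/mol when electronic energy with zero-point energy takes the place of electronic energy at B3LYP-D3(BJ)/def2-SVP in the gas phase: the two values count as about the same.

The enthalpy of activation is the heat content of the saddle point minus that of the separated molecules, at constant pressure. The next rung carries a 20.2 kcal/mol barrier at ωB97M-V/def2-TZVP//B3LYP-D3(BJ)/def2-SVP in the gas phase, in enthalpy, above the separated molecules. The barrier, counted from the separated molecules, moves by 0.3 kcal/mol when enthalpy takes the place of electronic energy at B3LYP-D3(BJ)/def2-SVP in the gas phase: the two values count as about the same.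

Free energy is the rung after that, and the step stands at a 35.7 kcal/mol barrier at ωB97M-V/def2-TZVP//B3LYP-D3(BJ)/def2-SVP in the gas phase, in free energy (harmonic, 1 atm), above the separated molecules. The barrier, counted from the separated molecules, rises by 15.8 kcal/mol when free energy (harmonic, 1 atm) takes the place of electronic energy at B3LYP-D3(BJ)/def2-SVP in the gas phase. Swapping the treatment of the low modes brings a 35.7 kcal/mol barrier at ωB97M-V/def2-TZVP//B3LYP-D3(BJ)/def2-SVP in the gas phase, in free energy (low modes after Grimme, 1 atm), above the separated molecules.

The standard state is the remaining switch. With harmonic modes the step has a 33.8 kcal/mol barrier at ωB97M-V/def2-TZVP//B3LYP-D3(BJ)/def2-SVP in the gas phase, in free energy (harmonic, 1 M), above the separated molecules. The barrier, counted from the separated molecules, rises by 13.9 kcal/mol when free energy (harmonic, 1 M) takes the place of electronic energy at B3LYP-D3(BJ)/def2-SVP in the gas phase. With the low modes after Grimme it has a 33.8 kcal/mol barrier at ωB97M-V/def2-TZVP//B3LYP-D3(BJ)/def2-SVP in the gas phase, in free energy (low modes after Grimme, 1 M), above the separated molecules.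

Then the end of the path. The step comes to a -49.9 kcal/mol reaction energy at ωB97M-V/def2-TZVP//B3LYP-D3(BJ)/def2-SVP in the gas phase, in electronic energy, between the minima at the two ends of the path. The same step shows a -55.8 kcal/mol reaction energy at B3LYP-D3(BJ)/def2-SVP in the gas phase, in electronic energy, between the minima at the two ends of the path.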